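Groups at the reacting atoms, read straight off the drawing: `C[C:2](=[O:7])[C:5](C1CCCC1)=[C:6]=[O:1].C[CH:3]=[O:9]>>C[C:2]1=[C:5](C2CCCC2)[C:6](=[O:1])[O:9][C@@H:3](C)[O:7]1`. The step drawn here, read from left to right, is a [4+2] cycloaddition of an alpha-oxoketene with a carbonyl compound to a 1,3-dioxin-4-one.

One molecule, `C[C:2](=[O:7])[C:5](=[C:6]=[O:1])C1CCCC1`, has its ketene unit in C5, C6 and O1. C6 is the ketene carbon that bears O1; it has no other neighbour except C5 and carries no hydrogen. C5 holds two substituents, a cyclopentyl group and an acetyl group. The acetyl group is attached through C2, which bears a methyl group and is doubly bonded to O7. O7, C2, C5 and C6 make up an unbroken chain of four atoms, with a double bond at each end of it and a single bond in the middle. The other molecule, `C[CH:3]=[O:9]`, is acetaldehyde: C3 bears a methyl group and a hydrogen and is doubly bonded to O9.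

Two bonds form, O7-C3 and C6-O9. Each joins one end of the four-atom chain to one end of the aldehyde's carbonyl group: the oxygen O7 goes to the carbon C3, and the carbon C6 goes to the oxygen O9. O7-C2 drops to a single bond. C5-C6 drops to a single bond, and C3-O9 drops to a single bond. C2-C5 rises to a double bond.

New in `C[C:2]1=[C:5](C2CCCC2)[C:6](=[O:1])[O:9][C@@H:3](C)[O:7]1` is a six-membered ring of C2, C5, C6, O9, C3 and O7, with one carbon-carbon double bond in it. C6 now bears two oxygens, O1 as a carbonyl oxygen and O9 in the ring. C3 bears two ring oxygens, a methyl group and a hydrogen, and is drawn with one configuration.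

Both barriers are electronic energies in the gas phase, counted from the separated molecules, on geometries from B3LYP-D3(BJ)/def2-SVP. Between B3LYP/def2-SVP and B3LYP-D3(BJ)/def2-SVP this step's barrier moves by -5.0 kcal/mol: from 7.9 kcal/mol to 2.9 kcal/mol. That move has a median of -6.6 kcal/mol in its class (44 steps computed alike) and runs from -7.9 kcal/mol to -5.4 kcal/mol in eight of ten: this step lies over the upper end of that span. For a next step of this class computed alike: add the class's median to the barrier at B3LYP/def2-SVP and allow for 1.3 kcal/mol: in eight of ten or more of these steps the sum lay that near the barrier at B3LYP-D3(BJ)/def2-SVP. On this step itself 7.9 kcal/mol with the median added gives 1.3 kcal/mol, 1.6 kcal/mol from the 2.9 kcal/mol at B3LYP-D3(BJ)/def2-SVP: outside that allowance; taken as it is, the barrier at B3LYP/def2-SVP misses that at B3LYP-D3(BJ)/def2-SVP by 5.0 kcal/mol; this step is itself among the 44 steps counted.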